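The bonds to be made and broken are named by the labels of `C[C:1](C)=[CH:2][CH2:4][O:7][S@:9](=O)C#N>>C[C:1](C)([CH:2]=[CH2:4])[S@@:9](=O)(C#N)=[O:7]`: C1-S9 forms and C4-O7 breaks. As drawn, from left to right, this step is a [2,3] rearrangement of an allyl sulfinate to an allyl sulfone. The reactant carries a cyano group and one doubly bonded oxygen on S9, whose third partner is O7, and O7 is joined in turn to the methylene carbon C4. C4 is bonded to C2, a carbon bearing one hydrogen, and C2 is double-bonded to C1, which bears two methyl groups. C2-C4 rises to a double bond, and C1-C2 drops to a single bond, leaving C4 as the terminal methylene of a vinyl group on C1. O7-S9 rises to a double bond. In the product S9 carries two doubly bonded oxygens, the cyano group and C1, and C1 carries two methyl groups, the vinyl group and S9. At the saddle point the reacting atoms C1, C2, C4, O7 and S9 form a ring of five atoms. A barrier is counted from the reactant at its lowest located minimum; barriers are told in electronic energy, at B3LYP-D3(BJ)/def2-SVP; no structure was relaxed in a solvent model: each such model acts on the gas-phase geometries as they are. This step's barrier stands at 27.5 kcal/mol in a conductor-like polarizable continuum model of acetonitrile and at 28.0 kcal/mol in the SMD (solvation model based on density) continuum model of acetonitrile: the change of model shifts the barrier by +0.5 kcal/mol. Taking the 96 counted steps of the class together, the median shift of the barrier is +0.5 kcal/mol; eight of ten lie between +0.3 kcal/mol and +0.9 kcal/mol; this step, itself counted, lies within that span. When a further step of the class is taken up, add 0.5 kcal/mol to its barrier in the conductor-like model of acetonitrile to estimate the one in the SMD model of acetonitrile; the margin on that is 0.4 kcal/mol, the farthest that the span runs from its median; that margin is on the change of model alone; the margin of this class is larger than half of its median shift (0.4 kcal/mol against 0.5 kcal/mol): in eight of ten counted steps the barrier shifts the same way, by +0.3 kcal/mol at one end and +0.9 kcal/mol at the other. Put to this step, the rule gives 27.5 kcal/mol plus 0.5 kcal/mol, or 28.0 kcal/mol: to the tenth the barrier computed in the SMD model of acetonitrile; had nothing been added, 0.5 kcal/mol would lie between the two.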